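`Cl[c:5]1o[cH:1][cH:9][cH:7]1.CO/[CH:2]=[CH:6]/C#N`

Two new carbon-carbon bonds have to be made here, C5-C2 and C1-C6, and nothing has to be broken outright. The starting materials are the chlorofuran `Cl[c:5]1o[cH:1][cH:9][cH:7]1` and the alkene `CO/[CH:2]=[CH:6]/C#N`. C5 is the ring carbon that carries the chlorine, and C1 is the ring carbon on the other side of the ring oxygen. On the alkene, C2 bears the methoxy group and C6 bears the cyano group.

The rest of the bookkeeping can be read from the drawings. C5-C7 drops to a single bond, and C9-C1 drops to a single bond. C7-C9 rises to a double bond. C2-C6 drops to a single bond. What comes out is the oxygen-bridged bicycle `CO[C@H:2]1[C@@:5]2(Cl)O[C@H:1]([CH:9]=[CH:7]2)[C@@H:6]1C#N`, with the chlorine on the bridgehead C5 next to the methoxy-bearing C2. At the saddle point the reacting atoms C5, C7, C9, C1, C6 and C2 form a ring of six atoms, and the approach is endo.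

The saddle point and the minima on both sides were optimised at B3LYP-D3(BJ)/def2-SVP in the gas phase. Every other level named below is a single point on those geometries.

A barrier in a paper is always tied to the recipe behind it. How high is this one at the level that found the geometries? What does each of the other levels make of the same step? And by how much does each of them differ from the geometry's own level?

A word on conventions comes before any energy: unless something else is named, an energy here is an electronic energy at B3LYP-D3(BJ)/def2-SVP in the gas phase, and a barrier is counted from the separated molecules.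

For the climb to the saddle point, on the geometries optimised at B3LYP-D3(BJ)/def2-SVP, the saddle point's and those of the minima on both sides, the barrier in electronic energy above the separated molecules in the gas phase comes to 23.6 kcal/mol at B3LYP-D3(BJ)/def2-SVP, 24.4 kcal/mol at M06-2X/6-311+G(d,p), 20.2 kcal/mol at PBE0-D3(BJ)/def2-SVP, 27.0 kcal/mol at ωB97M-V/def2-TZVP, 26.0 kcal/mol at ωB97X-D/def2-SVP and 30.4 kcal/mol at ωB97X-D/def2-TZVP.

Then the balance between the two sides of the equation. The geometry's own level yields a -2.9 kcal/mol reaction energy in electronic energy between the separate, relaxed molecules of the two sides at B3LYP-D3(BJ)/def2-SVP in the gas phase. Next in the same order stands a -8.5 kcal/mol reaction energy in electronic energy between the separate, relaxed molecules of the two sides at M06-2X/6-311+G(d,p)//B3LYP-D3(BJ)/def2-SVP in the gas phase. After that comes a -10.8 kcal/mol reaction energy in electronic energy between the separate, relaxed molecules of the two sides at PBE0-D3(BJ)/def2-SVP//B3LYP-D3(BJ)/def2-SVP in the gas phase. The following entry is a -9.2 kcal/mol reaction energy in electronic energy between the separate, relaxed molecules of the two sides at ωB97M-V/def2-TZVP//B3LYP-D3(BJ)/def2-SVP in the gas phase. The two remaining levels supply a -8.0 kcal/mol reaction energy in electronic energy between the separate, relaxed molecules of the two sides at ωB97X-D/def2-SVP//B3LYP-D3(BJ)/def2-SVP in the gas phase and a -4.2 kcal/mol reaction energy in electronic energy between the separate, relaxed molecules of the two sides at ωB97X-D/def2-TZVP//B3LYP-D3(BJ)/def2-SVP in the gas phase.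

Now the shifts in the barrier against the geometry's own level, in that same order. Going from B3LYP-D3(BJ)/def2-SVP to M06-2X/6-311+G(d,p)//B3LYP-D3(BJ)/def2-SVP, in electronic energy in the gas phase, moves the barrier, counted from the separated molecules, by 0.8 kcal/mol, which counts as about the same. Going from B3LYP-D3(BJ)/def2-SVP to PBE0-D3(BJ)/def2-SVP//B3LYP-D3(BJ)/def2-SVP, in electronic energy in the gas phase, lowers the barrier, counted from the separated molecules, by 3.4 kcal/mol. Going from B3LYP-D3(BJ)/def2-SVP to ωB97M-V/def2-TZVP//B3LYP-D3(BJ)/def2-SVP, in electronic energy in the gas phase, raises the barrier, counted from the separated molecules, by 3.4 kcal/mol. Going from B3LYP-D3(BJ)/def2-SVP to ωB97X-D/def2-SVP//B3LYP-D3(BJ)/def2-SVP, in electronic energy in the gas phase, raises the barrier, counted from the separated molecules, by 2.3 kcal/mol. Going from B3LYP-D3(BJ)/def2-SVP to ωB97X-D/def2-TZVP//B3LYP-D3(BJ)/def2-SVP, in electronic energy in the gas phase, raises the barrier, counted from the separated molecules, by 6.8 kcal/mol.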